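The ring of `COc1cccc[n:5]1` holds six atoms, one of them a nitrogen. That nitrogen is N5, and it carries no substituent; the ring carbon next to it bears a methoxy group. In `COC(=O)[CH2:3][Cl:7]` the methylene carbon C3 carries two hydrogens, the chlorine Cl7 and the ester group, joined through its carbonyl carbon. The methoxy oxygen is thus bonded to the ring neighbour of N5, and the carbonyl carbon of the ester group is bonded to C3 itself. The reaction as drawn is `COc1cccc[n:5]1.COC(=O)[CH2:3][Cl:7]>>COC(=O)[CH2:3][n+:5]1ccccc1OC.[Cl-:7]`. The step drawn here, read from left to right, is a Menshutkin-type alkylation of an azine at nitrogen by an alkyl halide. Reading the two sides against each other, N5-C3 forms and C3-Cl7 breaks. C3 has four neighbours on the left and four on the right, with N5 taking the place of Cl7. The methoxy group stays on its ring carbon, and the ester group stays on C3. The methylene group at C3 keeps its two hydrogens. The atoms of the ring stay joined in the same sequence. Formal charges change as well: N5 is neutral on the left and positive on the right, and Cl7 ends as a chloride anion, so two neutral reactants give two ions of opposite charge.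

What remains open cannot be read from the drawing: the energy along the path and the place of the transition state. Those answers come from a calculation. Throughout, the level is B3LYP-D3(BJ)/ma-def2-SVP (with p functions on hydrogen) in a conductor-like polarizable continuum model of acetonitrile and the energies are given in electronic energy, unless something else is named; a barrier is counted from the complex of the two partners; the geometries were optimised in that medium too. Charges are IAO charges and bond orders are Wiberg bond orders in the IAO basis. Along the path the bonds change in one stage. The atoms to watch are N5, C3 and Cl7, with the bonds N5-C3 and C3-Cl7 between them. 1% into the stretch of the path in which the bonds change, the electronic energy at B3LYP-D3(BJ)/ma-def2-SVP (with p functions on hydrogen) in a conductor-like polarizable continuum model of acetonitrile stands at 5.2 kcal/mol above the complex of the two partners; N5-C3 is 2.57 Å long (bond order 0.04), C3-Cl7 is 1.84 Å long (0.91). Where does the transition state lie? The transition state comes at 46% of the stretch of the path in which the bonds change. Judged by how far the bond changes have come, the transition state is central. How high does the transition state stand? The climb comes out as a barrier of 14.9 kcal/mol in electronic energy above the complex of the two partners at B3LYP-D3(BJ)/ma-def2-SVP (with p functions on hydrogen) in a conductor-like polarizable continuum model of acetonitrile. Beside it stands a barrier of 22.3 kcal/mol in electronic energy above the complex of the two partners at ωB97M-V/def2-TZVP//B3LYP-D3(BJ)/ma-def2-SVP (with p functions on hydrogen) in a conductor-like polarizable continuum model of acetonitrile. The next point to read concerns the same three atoms, N5, C3 and Cl7. 74% into the stretch of the path in which the bonds change, the electronic energy at B3LYP-D3(BJ)/ma-def2-SVP (with p functions on hydrogen) in a conductor-like polarizable continuum model of acetonitrile stands at 6.3 kcal/mol above the complex of the two partners; N5-C3 is 1.83 Å long (bond order 0.67), C3-Cl7 is 2.57 Å long (0.15). The point at 74% of that stretch is not the path's end: its energy stands 26.5 kcal/mol above the minimum at the product end of the path. The calculation gives a reaction energy of -20.2 kcal/mol in electronic energy between the minima at the two ends of the path at B3LYP-D3(BJ)/ma-def2-SVP (with p functions on hydrogen) in a conductor-like polarizable continuum model of acetonitrile. This step's reaction energy is better taken from ωB97M-V/def2-TZVP, which on the same geometries gives -12.3 kcal/mol.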